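How high is the barrier of this step at each of three levels of theory, and how far does the number differ from one level to the next?

The first molecule, `C=C/[CH:5]=[N+:1](/C)[O-:9]`, carries a vinyl group on C5. N1, next to C5, carries a methyl group and O9, with a formal positive charge on N1 and a formal negative charge on O9. The second molecule, `C/[CH:6]=[CH:4]/C(F)(F)F`, has a methyl group on C6 and a trifluoromethyl group on C4, and a double bond joins C4 and C6. The step as drawn is `C=C/[CH:5]=[N+:1](/C)[O-:9].C/[CH:6]=[CH:4]/C(F)(F)F>>C=C[C@H:5]1[N:1](C)[O:9][C@H:6](C)[C@H:4]1C(F)(F)F`. The step drawn here, read from left to right, is a 1,3-dipolar cycloaddition of a nitrone to an alkene.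

The drawing names C5-C4 and O9-C6 as the two new bonds. C5-N1 drops to a single bond, and C4-C6 drops to a single bond. The product holds a five-membered ring of C5, N1, O9, C6 and C4, and its drawing carries no formal charges. At the saddle point the reacting atoms form a ring of five atoms, and its shape is endo, with the methyl group on the alkene as the reference group.

The saddle point and the minima on both sides were optimised at B3LYP-D3(BJ)/def2-SVP, and each further level is a single point on those structures. How high does the saddle point stand above the separated molecules, and what is the reaction energy? The level is B3LYP-D3(BJ)/def2-SVP in the gas phase, the energies are given in electronic energy and a barrier is counted from the separated molecules, unless something else is named. The calculation finds a barrier that comes to 10.8 kcal/mol above the separated molecules, in electronic energy at B3LYP-D3(BJ)/def2-SVP in the gas phase. For the whole step it gives a -24.1 kcal/mol reaction energy between the separate, relaxed molecules of the two sides, in electronic energy at B3LYP-D3(BJ)/def2-SVP in the gas phase.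

What do the same two quantities come to at the further levels? The first single point uses M06-2X/6-31G(d). Here the step has a barrier that comes to 10.6 kcal/mol above the separated molecules, in electronic energy at M06-2X/6-31G(d)//B3LYP-D3(BJ)/def2-SVP in the gas phase. The whole step comes out with a -36.0 kcal/mol reaction energy between the separate, relaxed molecules of the two sides, in electronic energy at M06-2X/6-31G(d)//B3LYP-D3(BJ)/def2-SVP in the gas phase. From B3LYP-D3(BJ)/def2-SVP to M06-2X/6-31G(d)//B3LYP-D3(BJ)/def2-SVP the barrier, counted from the separated molecules, moves by 0.2 kcal/mol: the two values count as about the same; both barriers are in electronic energy in the gas phase.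

The second single point uses ωB97X-D/def2-TZVP. Now the step has a barrier that comes to 19.2 kcal/mol above the separated molecules, in electronic energy at ωB97X-D/def2-TZVP//B3LYP-D3(BJ)/def2-SVP in the gas phase. The whole step comes out with a -24.8 kcal/mol reaction energy between the separate, relaxed molecules of the two sides, in electronic energy at ωB97X-D/def2-TZVP//B3LYP-D3(BJ)/def2-SVP in the gas phase. From B3LYP-D3(BJ)/def2-SVP to ωB97X-D/def2-TZVP//B3LYP-D3(BJ)/def2-SVP the barrier, counted from the separated molecules, rises by 8.4 kcal/mol; both barriers are in electronic energy in the gas phase.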